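Bonds to make and unmake in `C[C:1](C)=[S+:7][O-:9].C[C:3]#[C:5]c1ccc(C#N)cc1>>C[C:1]1(C)[S:7][O:9][C:5](c2ccc(C#N)cc2)=[C:3]1C`: C1-C3 and O9-C5 are new, while C1-S7 and C3-C5 each give up one line of the drawing. As drawn, from left to right, this step is a 1,3-dipolar cycloaddition of a sulfine (a thiocarbonyl oxide) to an alkyne.

Partners now. The sulfine `C[C:1](C)=[S+:7][O-:9]` supplies a three-atom chain, C1, S7, O9. C1 is double-bonded to S7, S7 carries the formal positive charge, and O9, bonded to S7 alone, carries the formal negative charge. C1 bears two methyl groups and has no hydrogen. The alkyne `C[C:3]#[C:5]c1ccc(C#N)cc1` supplies the two-atom unit, C3 and C5, joined by the triple bond. Its two ends are unlike: C3 bears a methyl group, and C5 bears a benzene ring, which carries a cyano group para to C5.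

Connections as drawn: C1 attaches to C3, the methyl-bearing end of the alkyne, and O9 attaches to C5, the aryl-bearing end. C1-S7 drops to a single bond. C3-C5 drops to a double bond. S7-O9 is drawn as a single line on both sides of the arrow. The product `C[C:3]1=[C:5](c2ccc(C#N)cc2)[O:9][S:7][C:1]1(C)C` carries no formal charges as drawn. Its ring runs C1, S7, O9, C5, C3 and back to C1, with sulfur and oxygen as neighbours. In that ring C1 is a saturated carbon with four single bonds, to its two methyl groups, S7 and C3. C3 keeps its methyl group, and C5 keeps its aryl group and now also holds O9. The methyl groups, the benzene ring and the cyano group come through with their own bonds as drawn.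

At the saddle point the reacting atoms C1, C3, C5, O9 and S7 form a ring of five atoms. How far have C1-C3 and O9-C5 come at that point?

At B3LYP-D3(BJ)/def2-SVP in the gas phase: electronic energies, counted from the complex of the two partners; a bond's progress is the share made of its change in Wiberg bond order between the path's two ends. The step has a barrier of 24.0 kcal/mol and a reaction energy of -46.0 kcal/mol. The saddle point has C1-C3 at 2.16 Å (bond order 0.38) and O9-C5 at 2.28 Å (bond order 0.23). The 405 steps of its class, computed alike, have a median of 30% for how far the two forming bonds have come at the saddle point, and eight of ten lie between 28% and 31%; here it is 31% on the mean: this step lies at the upper edge of that span. Up to a reaction energy of -57.5 kcal/mol, their median, these steps make up the more downhill half, with saddle points at a median of 29%; the other half at 30%: in this class the two halves do not part clearly; this step is of the less downhill half. Three classes computed alike, in the order of their median reaction energies, each with that median and with the median of how far the bonds have come at its saddle points: this step's own class, 405 steps: -57.5 kcal/mol, 30%; 195 steps of the kind a rearrangement of an isocyanide to a nitrile: -19.3 kcal/mol, 61%; 509 steps of the kind a Cope rearrangement: -2.0 kcal/mol, 49%. Oxidised sulfur needs a larger basis than def2-SVP. With the geometries unchanged, a better level, ωB97M-V/def2-TZVP, gives this step a barrier of 30.6 kcal/mol and a reaction energy of -39.9 kcal/mol. At ωB97M-V/def2-TZVP the median reaction energy for this step's class would be about -50 kcal/mol in place of -57.5 kcal/mol.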